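In `CCC(=O)[N-:8][N+:2](C)=[CH2:1].CS[C:5]#[C:9]C>>CCC(=O)[N:8]1[N:2](C)[CH2:1][C:9](C)=[C:5]1SC` the bonds to be made are C1-C9 and N8-C5. C1-N2, a double bond in `C=[N+](C)[N-]C(=O)CC`, drops to a single bond, and C9-C5, a triple bond in `CC#CSC`, becomes a double bond. The step drawn here, read from left to right, is a 1,3-dipolar cycloaddition of an azomethine imine to an alkyne.

The left partner holds a chain of three atoms: C1, N2 and N8. N8 bears the formal negative charge and the propanoyl group, N2 bears the formal positive charge and a methyl group, and C1 is a methylene end. In the alkyne, C5 bears the methylthio group and C9 bears a methyl group. The drawing pairs C1 with C9 and N8 with C5, so the methylthio group stands on the carbon bonded to N8, and the methyl group of the alkyne stands on the carbon bonded to C1. The product `CCC(=O)N1C(SC)=C(C)CN1C` holds a five-membered ring with two neighbouring nitrogen atoms and one carbon-carbon double bond. What the drawing leaves open is the timing of the two new bonds, the place of the transition state and its height.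

The calculation follows these atoms from the reactant end to the product end. The level is B3LYP-D3(BJ)/def2-SVP in the gas phase and the energies are given in electronic energy, unless something else is named; a barrier is counted from the complex of the two partners. By bond order is meant the Wiberg bond order in the IAO basis, by charge the IAO charge.

The pairs to look at are C1 with C9 and N8 with C5. 25% into the stretch of the path in which the bonds change, the electronic energy at B3LYP-D3(BJ)/def2-SVP in the gas phase stands at 12.7 kcal/mol above the complex of the two partners; C1-C9 is 2.14 Å long (bond order 0.34), N8-C5 is 2.60 Å long (0.16). Where does the transition state lie? 25% of the stretch of the path in which the bonds change lies before the transition state. How far have the two forming bonds come at the transition state? Early or late is judged here by the bond orders: on average the two forming bonds have come 24% of their way at the transition state (early under 40%, late over 60%), which makes it early; the place on the way, in per cent of the stretch, is a second measure. Which of the two new bonds has come further there? At the transition state, N8-C5 is less advanced than C1-C9. How high is the transition state? The calculation gives a barrier of 12.7 kcal/mol in electronic energy above the complex of the two partners at B3LYP-D3(BJ)/def2-SVP in the gas phase. Beside it stands a barrier of 16.0 kcal/mol in electronic energy above the complex of the two partners at ωB97M-V/def2-TZVP//B3LYP-D3(BJ)/def2-SVP in the gas phase.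

Do the two new bonds change together or one after the other? Along the path N8-C5 lags behind C1-C9. Where along the stretch do C1-C9 and N8-C5 reach the middle of their change? C1-C9 has made half of its change by 33% of the stretch of the path in which the bonds change, and N8-C5 has made half of its change by 66% of that stretch. The path runs in one stage.

Next in view are the same pairs, C1 with C9 and N8 with C5. 98% into the stretch of the path in which the bonds change, the electronic energy at B3LYP-D3(BJ)/def2-SVP in the gas phase stands at 37.2 kcal/mol below the complex of the two partners; C1-C9 is 1.51 Å long (bond order 0.98), N8-C5 is 1.58 Å long (0.93). The point at 98% of that stretch is not the path's end: its energy stands 16.6 kcal/mol above the minimum at the product end of the path. The step has a -53.8 kcal/mol reaction energy in electronic energy between the minima at the two ends of the path at B3LYP-D3(BJ)/def2-SVP in the gas phase.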